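We begin with the ring of six reacting atoms at the saddle point of this step, `C[C:2](C)=[NH:3].C1[CH2:5][CH:6]1[OH:4]>>C[C:2](C)([NH2:3])[CH2:5]C[CH:6]=[O:4]`: C2, N3, H4, O4, C6 and C5. Let us read the two molecules off the board. In the first, C2 carries two methyl groups and a double bond to N3, and N3 bears one hydrogen. The second is a three-membered carbon ring: C6 carries O4, O4 carries H4, and C5 is the ring methylene bonded to C6.

Now we walk round the ring of reacting atoms. C5-C2 is a new bond, and H4-N3 is a new bond. C6-C5 breaks, and the three-membered ring opens with it. O4-H4 breaks as well. C6-O4 rises to a double bond, and C2-N3 drops to a single bond. On the right of the arrow stands an open chain: C2 keeps its two methyl groups and now holds N3 and C5, and the chain ends at C6, double-bonded to O4.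

The saddle point and the minima on both sides are optimised at B3LYP-D3(BJ)/def2-SVP in gas phase. Every other level in our discussion is a single point on those geometries. Two questions go on the board. How high does this saddle point stand above the separated molecules, and how far does that number differ from one level to another?

Our bookkeeping comes next: energies are given in electronic energy at B3LYP-D3(BJ)/def2-SVP in the gas phase, unless something else is named, and a barrier is counted from the separated molecules. This step has, in the calculation, a barrier in electronic energy above the separated molecules at B3LYP-D3(BJ)/def2-SVP in the gas phase that comes to 19.8 kcal/mol.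

We keep the basis set and turn to B3LYP/def2-SVP. Here the computed saddle point has a barrier in electronic energy above the separated molecules at B3LYP/def2-SVP//B3LYP-D3(BJ)/def2-SVP in the gas phase that comes to 27.0 kcal/mol. Going from B3LYP-D3(BJ)/def2-SVP to B3LYP/def2-SVP//B3LYP-D3(BJ)/def2-SVP, in electronic energy in the gas phase, raises the barrier, counted from the separated molecules, by 7.2 kcal/mol.

Next we write up M06-2X/def2-TZVP, which changes functional and basis set at once. This single point yields a barrier in electronic energy above the separated molecules at M06-2X/def2-TZVP//B3LYP-D3(BJ)/def2-SVP in the gas phase that comes to 30.0 kcal/mol. Going from B3LYP-D3(BJ)/def2-SVP to M06-2X/def2-TZVP//B3LYP-D3(BJ)/def2-SVP, in electronic energy in the gas phase, raises the barrier, counted from the separated molecules, by 10.2 kcal/mol.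

Now for ωB97M-V/def2-TZVP, which shares its basis set with the previous level. The computed saddle point there comes with a barrier in electronic energy above the separated molecules at ωB97M-V/def2-TZVP//B3LYP-D3(BJ)/def2-SVP in the gas phase that comes to 29.4 kcal/mol. Going from B3LYP-D3(BJ)/def2-SVP to ωB97M-V/def2-TZVP//B3LYP-D3(BJ)/def2-SVP, in electronic energy in the gas phase, raises the barrier, counted from the separated molecules, by 9.6 kcal/mol.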